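`C=C(C)[C@H:9]1C[CH:5]=[CH:3][CH:6]=[CH:1]1`

Question: how does the hydrogen H9 travel from C9 to C5 in `C=C(C)[C@@H]1C=CC=CC1`, where on the path does the transition state lie, and how high is the barrier?

Begin at the reactant end, with every bond still as drawn. The reactant with its labels is `C=C(C)[C@H:9]1C[CH:5]=[CH:3][CH:6]=[CH:1]1`. It has a six-membered ring. C9 is a ring carbon that carries the isopropenyl group and the hydrogen H9. On one side C9 is joined to C1, and from there the chain runs through C6 and C3 to C5, with double bonds drawn between C1 and C6 and between C3 and C5. On the other side C9 is joined to an unlabelled methylene carbon, which in turn is joined to C5 and closes the ring.

The product is `C=C(C)[C:9]1=[CH:1][CH:6]=[CH:3][CH2:5]C1`. Reading the two drawings against each other gives the list of changes. H9-C9 breaks. H9-C5 forms. C9-C1 rises to a double bond, and so does C6-C3. C1-C6 drops to a single bond, and so does C3-C5. The isopropenyl group and the methylene carbon keep all their bonds. The whole reaction is `C=C(C)[C@H:9]1C[CH:5]=[CH:3][CH:6]=[CH:1]1>>C=C(C)[C:9]1=[CH:1][CH:6]=[CH:3][CH2:5]C1`.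

Three things are open. Does the path have any stop between the two ends? Where along it does the transition state stand? What does the passage cost?

Two conventions come before the numbers. For the bonds, bond orders are Wiberg bond orders in the IAO basis. For the energies, the level is B3LYP-D3(BJ)/def2-SVP in the gas phase and the energies are given in electronic energy, unless something else is named; a barrier is counted from the minimum at the reactant end of the path.

On the shape of the route, the path has a single stage.

Now follow H9. The thing to look at near the start of the stretch is its distance to each of the two carbons: at 5% of the stretch of the path in which the bonds change the electronic energy at B3LYP-D3(BJ)/def2-SVP in the gas phase is 17.9 kcal/mol above the minimum at the reactant end of the path, with H9-C5 at 2.08 Å (bond order 0.04), H9-C9 at 1.13 Å (0.85).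

Next comes the question of where each of the two bonds to H9 passes the midpoint of its own change. In the calculation H9-C9 reaches half of its change at 50% of the stretch of the path in which the bonds change, and H9-C5 reaches half of its change at 54% of that stretch.

Where is the top of the path? The computed answer is that the transition state lies at 51% of that stretch. As for its character, judged by how far the bond changes have come, the transition state is central.

Beyond the top, look again at the same two distances and at the bond orders that go with them: at 76% of the stretch of the path in which the bonds change the electronic energy at B3LYP-D3(BJ)/def2-SVP in the gas phase is 27.0 kcal/mol above the minimum at the reactant end of the path, with H9-C5 at 1.25 Å (bond order 0.75), H9-C9 at 1.78 Å (0.13).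

What remains is the cost of the passage. The path's own top corresponds to a barrier of 39.5 kcal/mol in electronic energy above the minimum at the reactant end of the path at B3LYP-D3(BJ)/def2-SVP in the gas phase. On the same geometries, the second level yields a barrier of 41.9 kcal/mol in electronic energy above the minimum at the reactant end of the path at ωB97M-V/def2-TZVP//B3LYP-D3(BJ)/def2-SVP in the gas phase.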